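`CC(=O)O[C:6]([CH:8]=[CH2:7])=[CH2:4].CC/[CH:9]=[N:5]/C`

Look at the ring of six atoms in which the bonds change, C4, C6, C8, C7, C9 and N5, and place it in the reaction as drawn: `CC(=O)O[C:6]([CH:8]=[CH2:7])=[CH2:4].CC/[CH:9]=[N:5]/C>>CC[C@H:9]1[CH2:7][CH:8]=[C:6](OC(C)=O)[CH2:4][N:5]1C`. The step drawn here, read from left to right, is a hetero-Diels-Alder reaction of a diene with a heterodienophile. The diene `[CH2:7]=[CH:8][C:6](=[CH2:4])OC(C)=O` brings C4, C6, C8 and C7, with the acetate oxygen on C6. The heterodienophile `CC/[CH:9]=[N:5]/C` brings C9, which carries the ethyl group, and N5, which carries the methyl group.

What has to happen across that ring? Two bonds form, C7-C9 and C4-N5. On the drawn structures, C9-N5 drops to a single bond, C6-C4 drops to a single bond, C7-C8 drops to a single bond, and C8-C6 rises to a double bond. The transition state in the calculation is endo.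

Now for the questions you should keep open. How high is this saddle point? Does the answer stay put when you change the method used for the energy? And what does a solvent continuum do to it?

You can quote one saddle point by several numbers, all correct, which is why a convention comes ahead of any value. Here it is: unless something else is named, an energy here is an electronic energy at ωB97M-V/def2-TZVP on geometries from B3LYP-D3(BJ)/def2-SVP in the gas phase and a barrier is counted from the separated molecules. On that convention the calculation gives a 27.1 kcal/mol barrier above the separated molecules, in electronic energy at ωB97M-V/def2-TZVP//B3LYP-D3(BJ)/def2-SVP in the gas phase.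

Is that the whole story of the barrier? Hold the structures fixed and change the method. Level after level on the same structures (the saddle point and the minima on both sides, from B3LYP-D3(BJ)/def2-SVP), the barrier in electronic energy above the separated molecules in the gas phase reads 21.8 kcal/mol at B3LYP-D3(BJ)/def2-SVP, 21.9 kcal/mol at PBE0-D3(BJ)/def2-TZVP, 27.9 kcal/mol at ωB97X-D/def2-TZVP and 27.1 kcal/mol at ωB97M-V/def2-TZVP.

How does each compare with the method that produced the geometries? Take the hybrid functional with the triple-zeta basis: from B3LYP-D3(BJ)/def2-SVP to PBE0-D3(BJ)/def2-TZVP//B3LYP-D3(BJ)/def2-SVP the barrier, counted from the separated molecules, moves by 0.1 kcal/mol: the two values count as about the same; both barriers are in electronic energy in the gas phase. Now take the range-separated functional with its dispersion term: from B3LYP-D3(BJ)/def2-SVP to ωB97X-D/def2-TZVP//B3LYP-D3(BJ)/def2-SVP the barrier, counted from the separated molecules, rises by 6.1 kcal/mol; both barriers are in electronic energy in the gas phase.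

Last comes the medium, with two solvents and two continuum models for each. What happens to the barrier here? For the polar nitrile solvent, going from the gas phase to a conductor-like polarizable continuum model of acetonitrile at B3LYP-D3(BJ)/def2-SVP, in electronic energy, moves the barrier, counted from the separated molecules, by 0.3 kcal/mol: the two values count as about the same. With its second model, going from the gas phase to the SMD (solvation model based on density) continuum model of acetonitrile at B3LYP-D3(BJ)/def2-SVP, in electronic energy, moves the barrier, counted from the separated molecules, by 0.4 kcal/mol: the two values count as about the same. For the other solvent, going from the gas phase to a conductor-like polarizable continuum model of toluene at B3LYP-D3(BJ)/def2-SVP, in electronic energy, moves the barrier, counted from the separated molecules, by 0.1 kcal/mol: the two values count as about the same. With its second model, going from the gas phase to the SMD (solvation model based on density) continuum model of toluene at B3LYP-D3(BJ)/def2-SVP, in electronic energy, moves the barrier, counted from the separated molecules, by 0.1 kcal/mol: the two values count as about the same.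

Where does the step lead, then? You arrive at the ring of `CC[C@H:9]1[CH2:7][CH:8]=[C:6](OC(C)=O)[CH2:4][N:5]1C`, with the acetate still on C6. The step has a reaction energy that comes to -27.6 kcal/mol between the minima at the two ends of the path, in electronic energy at B3LYP-D3(BJ)/def2-SVP in the gas phase. It also has a reaction energy that comes to -30.2 kcal/mol between the minima at the two ends of the path, in electronic energy at ωB97M-V/def2-TZVP//B3LYP-D3(BJ)/def2-SVP in the gas phase.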